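The bonds at stake in `COc1ccc(-[n:6]2[n:1][c:8](C)[o:7][c:4]2=O)cc1>>COc1ccc([N-:6][N+:1]#[C:8]C)cc1.O=[C:4]=[O:7]` are C8-O7 and N6-C4: both break, and the reaction as drawn makes no new bond between atoms that were apart. The starting molecule is a neutral heterocycle, a five-membered ring of two nitrogens, one oxygen and two carbons, with a carbonyl oxygen outside the ring on one of the carbons. Its ring runs from N6 through N1, C8 and O7 to C4, and C4 closes back onto N6. N6 bears a phenyl ring whose para position carries a methoxy group. C8 bears a methyl group and is drawn with a double bond to N1, which has no substituent. C4 bears the carbonyl oxygen. The two bonds that break flank the pair C4 and O7, which are bonded to each other, so this pair leaves as one unit with the carbonyl oxygen: carbon dioxide, in which C4-O7 rises to a double bond. The other product is an open-chain nitrile imine, in which C8-N1 is drawn as a triple bond, N1 bears a formal positive charge and N6 a formal negative charge.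

This reaction's class has a card (the numbers of one class's reactions, counted together), which rests on 47 reactions of our own computing; each is, as drawn, a loss of carbon dioxide from a 1,3,4-oxadiazol-2(3H)-one to a nitrile imine; these reactions all start from a 3-methyl-1,3,4-oxadiazol-2-one with an aryl or hetaryl group at position 5, a 3-ethyl-1,3,4-oxadiazol-2-one with an aryl or hetaryl group at position 5, or a 5-methyl-1,3,4-oxadiazol-2-one with an aryl or hetaryl group on nitrogen 3. The setting: electronic energy, ωB97M-V/def2-TZVP//B3LYP-D3(BJ)/def2-SVP, the gas phase; a barrier is measured from the minimum at the reactant end of the path. The card's median barrier is 60.2 kcal/mol, and eight of ten of its barriers lie between 58.5 kcal/mol and 62.3 kcal/mol. For a member left out, the estimate by the others' median lies 1.3 kcal/mol from its calculated barrier on the mean; it comes within two kcal/mol for 79% of the members. The estimate for this reaction is 60.1 kcal/mol: the median of the members beside it. The barrier that the calculation finds for this reaction is 60.2 kcal/mol. This barrier lies inside the span in which eight of ten of the card's barriers lie. The estimate is 0.1 kcal/mol too low; this miss is smaller than the card's mean error, 1.3 kcal/mol. At the saddle point, C8-O7: between 2.28 Å and 2.48 Å in eight of ten of the card's reactions, 2.46 Å by the card's estimate, 2.32 Å in the calculation; N6-C4: between 1.66 Å and 1.77 Å in eight of ten of the card's reactions, 1.68 Å by the card's estimate, 1.75 Å in the calculation.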